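Begin with what the forecaster could see: the structures, the bonds that change, the level and the medium, and no number from the calculation. The step as drawn is `Fc1c(F)c(F)c(-c2cn[c:5]([N:4]=[N+:1]=[N-:2])[n:6]c2)c(F)c1F>>Fc1c(F)c(F)c(-c2cn[c:5]3[n:4][n:1][n:2][n:6]3c2)c(F)c1F`. The step drawn here, read from left to right, is an azide-tetrazole ring closure.

What does the drawing settle by itself? The left side carries a pyrimidine ring with an azide chain on C5, bound through N4 and running on to N1 and then to the terminal N2. The ring nitrogen N6 is a neighbour of C5. The opposite side of the pyrimidine ring bears a phenyl ring with five fluorine atoms. On the right side N2 is bonded to N6, so N6-N2 is the one new bond. The product holds a five-membered ring fused to the six-membered pyrimidine ring, with four nitrogen atoms and one carbon atom in it. The drawing leaves three things open: how high the climb is, how long the new bond is at the saddle point, and how far the reaction has come there.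

From the structures alone the forecaster reasoned that the lone pair of N6 would add to N2. It expected the pentafluorophenyl group to withdraw electron density from the ring, which would weaken N6 as a nucleophile and raise the barrier. The forecaster argued that an electron-poor azide terminus would be a better electrophile and that the new tetrazole ring would supply a driving force. It concluded that these effects should set the barrier, with the deactivated ring nudging it upward. For the saddle point the forecaster pictured N6-N2 roughly midway between the contact at the start of the path and the full single bond of the tetrazole. The forecaster reasoned that bond formation and electron reorganisation should also stand about midway there, and it expected a central transition state.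

Each of these needs a number from the calculation. How many stages lie between the two ends?

The path has a single stage.

Any height needs its terms fixed: the level is ωB97M-V/def2-TZVP//B3LYP-D3(BJ)/def2-SVP in the gas phase and the energies are given in electronic energy, unless something else is named; a barrier is counted from the minimum at the reactant end of the path. Does a surrounding continuum change the height? Two media and two models make four cases to check. For the first medium, going from the gas phase to a conductor-like polarizable continuum model of toluene at B3LYP-D3(BJ)/def2-SVP, in electronic energy, moves the barrier, counted from the reactant at its lowest located minimum, by 1.0 kcal/mol, which counts as about the same. With its second model, going from the gas phase to the SMD (solvation model based on density) continuum model of toluene at B3LYP-D3(BJ)/def2-SVP, in electronic energy, lowers the barrier, counted from the reactant at its lowest located minimum, by 1.6 kcal/mol. For the other medium, going from the gas phase to a conductor-like polarizable continuum model of acetonitrile at B3LYP-D3(BJ)/def2-SVP, in electronic energy, lowers the barrier, counted from the reactant at its lowest located minimum, by 2.0 kcal/mol. With its second model, going from the gas phase to the SMD (solvation model based on density) continuum model of acetonitrile at B3LYP-D3(BJ)/def2-SVP, in electronic energy, lowers the barrier, counted from the reactant at its lowest located minimum, by 3.0 kcal/mol.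

How much does the height depend on the method? On the geometries optimised at B3LYP-D3(BJ)/def2-SVP, the saddle point's and those of the minima on both sides, the barrier in electronic energy above the minimum at the reactant end of the path in the gas phase comes to 25.2 kcal/mol at B3LYP-D3(BJ)/def2-SVP, 22.9 kcal/mol at B3LYP/6-31G(d), 25.6 kcal/mol at ωB97X-D/6-311+G(d,p), 26.3 kcal/mol at ωB97X-D/def2-TZVP and 24.4 kcal/mol at ωB97M-V/def2-TZVP. The blind forecast of 22.0 kcal/mol for the barrier in electronic energy above the minimum at the reactant end of the path at ωB97M-V/def2-TZVP//B3LYP-D3(BJ)/def2-SVP in the gas phase lies 2.4 kcal/mol under the calculated value.

What separates the two ends of the path? The step comes with a reaction energy of 2.2 kcal/mol in electronic energy between the minima at the two ends of the path at ωB97M-V/def2-TZVP//B3LYP-D3(BJ)/def2-SVP in the gas phase.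

Now the new bond. The product has an N6-N2 distance of 1.35 Å at the product end of the path. The saddle point has an N6-N2 distance of 1.93 Å at the transition state. The forecast of 2.00 Å for N6-N2 is 0.07 Å longer than the calculated value and counts as a hit.

A distance is one measure of a bond, and a second measure needs its own terms: charges are IAO charges and bond orders are Wiberg bond orders in the IAO basis, at B3LYP-D3(BJ)/def2-SVP. The three bonds that change stand as follows: N6-N2 with a bond order of 0.48 at the transition state, C5-N4 with a bond order of 1.23 and N1-N2 with a bond order of 2.08. What of the two atoms being joined? The calculation assigns a charge of -0.33 e on N6 at the reactant end of the path and a charge of -0.19 e on N6 at the transition state. Its partner has a charge of -0.11 e on N2 at the reactant end of the path and a charge of -0.05 e on N2 at the transition state.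

Where, then, does the saddle point stand along the path? N6-N2 has covered 40% of the way to its product bond order. The blind forecast that the transition state would be central does not hold: the transition state is early.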